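Here is the structure you asked about: `Nc1scc2c1c(=O)n(-c1ccc(Cl)cc1)[n:2][c:4]2[C:6](=[O:7])[N:8]([CH3:1])[CH2:5][CH3:3]`. How much does it take to turn the amide on this molecule? Walk along the drawing from the chlorine end. The chlorine sits para on a phenyl ring, and that ring is bonded to a ring nitrogen beside a ring carbonyl. From that nitrogen, step to N2 and on to C4, a carbon of the diazine ring fused to an aminothiophene. C4 carries the carbonyl carbon C6, with O7 on it, and C6 is bonded to N8, which holds the methyl C1 and the ethyl group C5-C3. The moving part is C6-N8. No bond forms or breaks: this is a turn about the bond from carbon to nitrogen in a tertiary amide. All the figures further on come from one place. The energies and structures are those of OrbMol v2 (a neural network potential). A forecaster worked from the drawing and the motion alone.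

The forecaster began at C6-N8, reasoning that the nitrogen donated its lone pair into the carbonyl and that rotation had to break that donation. In the gas phase, with no polar medium to stabilise the charge-separated ground state, a simple dialkyl amide seemed to cost somewhat less than in a polar one. The electron-poor diazine-type ring on C4 pulled density from C6, which made the carbonyl more demanding of the nitrogen and pointed to a slightly taller barrier. Yet the forecaster pictured that ring twisted well out of the amide plane by pressure against the edge of the fused thiophene, which left the amide most of its resonance, much as in a twisted benzamide. At the transition state the nitrogen was taken to pyramidalise, and some strain between the alkyl groups and the ring was taken to relax, which lowered the barrier against an unhindered aliphatic amide. The ethyl on the oxygen side and the methyl facing the ring looked like the slightly better rotamer, so a strained start offered no discount. The forecaster then committed to a figure for the barrier and to a stretch of the axis toward a single bond on a pyramidal nitrogen.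

Now set that reasoning beside the calculation, energy first. Energies are gas-phase electronic energy, measured from the starting minimum. The turn demands a climb of 14.8 kcal/mol to the saddle point. The path was traced from one starting conformer. The forecast of 15.0 kcal/mol for the barrier proved 0.2 kcal/mol too high. End minus start comes to 0.7 kcal/mol, and the two count as level. Then follow the atoms around the axis. C5 and C1 trade places: C5 is on the side of O7 in the form it leaves, C1 in the form it reaches. The dihedral angle O7-C6-N8-C5 is about 10° in the form it leaves, 64° at the saddle point and about 165° in the form it reaches. The torsion O7-C6-N8-C1 is about 180° in the form it leaves, -60° in the transition structure and about 0° in the form it reaches. At the saddle point both groups on N8 lean toward O7, one on each face of the carbonyl plane. Now look at the axis itself. At the saddle point C6-N8 reads 1.43 Å; it is 1.35 Å in the form it leaves and 1.35 Å in the form it reaches. The guess for the axis at the transition state, 1.45 Å, was 0.02 Å too long. At the transition state the total of the bond angles around N8 comes to about 330°; it is 360° in the form it leaves and 359° in the form it reaches. Just one of the two paths over the top was calculated. C5-N8 turns as well on the way, and the torsion C3-C5-N8-C1 reads -176° at the saddle point, against about -90° in the form it leaves and about 100° in the form it reaches. A turn about C6-C4 comes with the motion, and the tilt about C6-C4, counted from flat, moves from about 45° through about 10° at the saddle point to about 45°. The potential imitates ωB97M-V in def2-TZVPD.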